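`C[N+:1]([B-:5](F)(F)[CH2:7][C:9](c1cccc(C#N)c1)=[CH2:6])=[CH2:8]`

Which number is "the barrier" of this step, when one saddle point can be quoted as several?

Begin with the ring of six atoms in which the bonds change: B5, N1, C8, C6, C9 and C7. Here is the reaction as drawn: `C[N+:1]([B-:5](F)(F)[CH2:7][C:9](c1cccc(C#N)c1)=[CH2:6])=[CH2:8]>>C[N:1]([B:5](F)F)[CH2:8][CH2:6][C:9](c1cccc(C#N)c1)=[CH2:7]`. Walk round the ring in the reactant. B5 is bonded to N1, N1 is double-bonded to C8, C6 is double-bonded to C9, C9 is bonded to C7, and C7 is bonded back to B5. The one gap lies between C8 and C6. N1 bears a formal positive charge and B5 a formal negative charge, and neither bears a formal charge in the product. The aryl ring with its cyano group stays on C9 throughout.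

Now follow the drawing. The new bond C6-C8 forms and C7-B5 breaks. C9-C7 rises to a double bond, C6-C9 drops to a single bond, and N1-C8 drops to a single bond. The step drawn here, read from left to right, is a transfer of the allyl group from boron to the imine carbon within the adduct of an allylborane with an imine, over a ring of six, giving an aminoborane. In the calculation, the saddle point holds the ring as a chair.

How high does that saddle point stand? Does its height change with the kind of energy? And from which minimum does the count begin?

The setting, unless another is named: electronic energy, ωB97M-V/def2-TZVP//B3LYP-D3(BJ)/def2-SVP, the gas phase, with a barrier measured from the reactant at its lowest located minimum. On that footing, the step has a barrier of 8.9 kcal/mol at ωB97M-V/def2-TZVP//B3LYP-D3(BJ)/def2-SVP in the gas phase, in electronic energy, above the reactant at its lowest located minimum.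

Zero-point energy is the vibrational energy that a molecule keeps even in its lowest vibrational state. With that term included, the step has a barrier of 9.2 kcal/mol at ωB97M-V/def2-TZVP//B3LYP-D3(BJ)/def2-SVP in the gas phase, in electronic energy with zero-point energy, above the reactant at its lowest located minimum. The same comparison can be made at the geometry level, where the barrier, counted from the reactant at its lowest located minimum, moves by 0.3 kcal/mol when electronic energy with zero-point energy takes the place of electronic energy at B3LYP-D3(BJ)/def2-SVP in the gas phase: the two values count as about the same.

Enthalpy comes next, with a barrier of 8.4 kcal/mol at ωB97M-V/def2-TZVP//B3LYP-D3(BJ)/def2-SVP in the gas phase, in enthalpy, above the reactant at its lowest located minimum. Then free energy enters, with a barrier of 10.5 kcal/mol at ωB97M-V/def2-TZVP//B3LYP-D3(BJ)/def2-SVP in the gas phase, in free energy (harmonic, 1 atm), above the reactant at its lowest located minimum. Treating the low modes after Grimme gives a barrier of 10.0 kcal/mol at ωB97M-V/def2-TZVP//B3LYP-D3(BJ)/def2-SVP in the gas phase, in free energy (low modes after Grimme, 1 atm), above the reactant at its lowest located minimum. The other standard state goes with a barrier of 10.5 kcal/mol at ωB97M-V/def2-TZVP//B3LYP-D3(BJ)/def2-SVP in the gas phase, in free energy (harmonic, 1 M), above the reactant at its lowest located minimum and with a barrier of 10.0 kcal/mol at ωB97M-V/def2-TZVP//B3LYP-D3(BJ)/def2-SVP in the gas phase, in free energy (low modes after Grimme, 1 M), above the reactant at its lowest located minimum.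

What about the starting point? This step has one reactant molecule and no second partner, and two of its minima serve as zeros. One is its lowest minimum, used so far. The other is the minimum at the reactant end of the path, and counting from there gives a barrier of 7.6 kcal/mol at ωB97M-V/def2-TZVP//B3LYP-D3(BJ)/def2-SVP in the gas phase, in electronic energy, above the minimum at the reactant end of the path.

Where does the step lead? The geometry level gives a -23.2 kcal/mol reaction energy at B3LYP-D3(BJ)/def2-SVP in the gas phase, in electronic energy, between the minima at the two ends of the path. The path closes with a -24.5 kcal/mol reaction energy at ωB97M-V/def2-TZVP//B3LYP-D3(BJ)/def2-SVP in the gas phase, in electronic energy, between the minima at the two ends of the path.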